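`C[C:3](=[O:1])[N:4](C)[SiH2:7]c1cccc([N+](=O)[O-])c1`

What stays the same in the two reactions? The reacting core does. C3 carries a methyl group and a double bond to O1. N4 is bonded to C3 and carries a methyl group and Si7, and Si7 carries two hydrogens. With the 3-nitrophenyl group in place, the reaction as drawn is `C[C:3](=[O:1])[N:4](C)[SiH2:7]c1cccc([N+](=O)[O-])c1>>C/[C:3]([O:1][SiH2:7]c1cccc([N+](=O)[O-])c1)=[N:4]\C`. Si7 passes from nitrogen to oxygen in one step: Si7-O1 forms and Si7-N4 breaks. C3-O1 drops to a single bond, and N4-C3 rises to a double bond.

The one change is the remaining group on Si7. The partner with the cyclopentyl group is `C[C:3](=[O:1])[N:4](C)[SiH2:7]C1CCCC1`. That group is a ring of five carbons, joined to Si7 through one of them. The 3-nitrophenyl group is a six-membered ring, also joined through one carbon, and it carries a nitro group on the ring. Either way, the varied group is bonded directly to an atom that gains one bond and loses another.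

Three things have to be known. Does this change touch the barrier, and by how much? Does anything at the transition state differ between the members? Does the step end in the same place?

Energies need a convention. The level is ωB97M-V/def2-TZVP//B3LYP-D3(BJ)/def2-SVP in the gas phase, the energies are given in electronic energy and a barrier is counted from the minimum at the reactant end of the path, unless something else is named. Now the barrier itself: from the cyclopentyl member to the 3-nitrophenyl member the barrier in electronic energy above the minimum at the reactant end of the path at ωB97M-V/def2-TZVP//B3LYP-D3(BJ)/def2-SVP in the gas phase goes down by 1.8 kcal/mol, from 13.2 kcal/mol to 11.4 kcal/mol.

A gap between two barriers says nothing yet about the saddle points behind it. Bond orders and charges need a definition too: bond orders are Wiberg bond orders in the IAO basis and charges are IAO charges, at B3LYP-D3(BJ)/def2-SVP. Si7 carries the change, and it stands at one end of each of the two bonds in question. So the questions begin there. How far has Si7-O1 come in each member? How far has Si7-N4 come? What charge sits on Si7, on N4 and on O1, and how evenly do the two bonds change? On all of these, the two members are about the same in the mean share of their change in bond order that the two forming and breaking bonds have made, the charge on Si7, the charge on N4, the charge on O1 and the synchronicity, all at the transition state. Where on the path does the saddle point stand? The transition state is central in both members.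

Next comes the end of the step. What separates the two minima in each member? The reaction energy in electronic energy between the minima at the two ends of the path at ωB97M-V/def2-TZVP//B3LYP-D3(BJ)/def2-SVP in the gas phase for the 3-nitrophenyl member, 3.7 kcal/mol, is lower than that for the cyclopentyl member, 4.8 kcal/mol.

One question is left: how far does the effect on the barrier hang on the level used for the energies? For the level of the geometries, the calculation has a barrier for the 3-nitrophenyl member of 13.8 kcal/mol in electronic energy above the minimum at the reactant end of the path at B3LYP-D3(BJ)/def2-SVP in the gas phase. Beside it stands a barrier for the cyclopentyl member of 15.4 kcal/mol in electronic energy above the minimum at the reactant end of the path at B3LYP-D3(BJ)/def2-SVP in the gas phase.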